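`[CH:9]#[N+:1][S-:6].COC(=O)[C:3](C1CC1)=[O:7]`

If the methoxymethyl group on C3 is swapped for a cyclopropyl group, what happens to the barrier and to the transition state?

Let us start from the drawing and take the cyclopropyl member: `[CH:9]#[N+:1][S-:6].COC(=O)[C:3](C1CC1)=[O:7]>>COC(=O)[C@:3]1(C2CC2)[S:6][N:1]=[CH:9][O:7]1`. The molecule `[CH:9]#[N+:1][S-:6]` adds across the carbonyl group of `COC(=O)[C:3](=[O:7])C1CC1`. Two bonds form, C9-O7 and S6-C3, O7-C3 drops to a single bond, and N1-C9 drops from a triple to a double bond. C3 ends up in a ring with S6, N1, C9 and O7, and it still carries its ester group and the cyclopropyl group. The methoxymethyl member starts from `COC[C:3](=[O:7])C(=O)OC` with the same partner, and the ring it closes is built from the same atoms. Now look at where the two members differ: the varied group stands directly on C3, an atom that gains a bond.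

That leaves three questions open. Does the swap touch the barrier at all? Does it show up in S6-C3, the bond at the substituted carbon? And does it reach C9-O7, which closes at the other end of the carbonyl group?

Take the barrier. Here the level is ωB97M-V/def2-TZVP//B3LYP-D3(BJ)/def2-SVP in the gas phase, energies are told in electronic energy and a barrier is measured from the separated molecules, save where something else is named. On the swap itself, from the methoxymethyl member to the cyclopropyl member the barrier in electronic energy above the separated molecules at ωB97M-V/def2-TZVP//B3LYP-D3(BJ)/def2-SVP in the gas phase goes up by 1.6 kcal/mol, from 2.9 kcal/mol to 4.5 kcal/mol.

Now look at the two transition states, one bond at a time. The group stands on C3. The bond to ask about next is S6-C3. How long is it in each member? S6-C3 at the transition state of the methoxymethyl member, 2.58 Å, is shorter than that bond at the transition state of the cyclopropyl member, 2.74 Å. Then comes C9-O7, at the oxygen end: C9-O7 at the transition state of the cyclopropyl member, 1.90 Å, is shorter than that bond at the transition state of the methoxymethyl member, 2.03 Å.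

Distances are one view. For how far each bond has come, bond orders are Wiberg bond orders in the IAO basis, at B3LYP-D3(BJ)/def2-SVP. On that scale, the share of its change in bond order that S6-C3 has made at the transition state of the methoxymethyl member, 31%, and that at the transition state of the cyclopropyl member, 29%, are about the same. At the oxygen end, the share of its change in bond order that C9-O7 has made at the transition state of the cyclopropyl member, 33%, is larger than that at the transition state of the methoxymethyl member, 25%. Setting the two bonds of the cyclopropyl member side by side, at the transition state of the cyclopropyl member, C9-O7 and S6-C3 are about equally far along. Placing each saddle point on its path, the transition state is early in both members.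

Where does the step end in each member? The reaction energy in electronic energy between the separate, relaxed molecules of the two sides at ωB97M-V/def2-TZVP//B3LYP-D3(BJ)/def2-SVP in the gas phase for the methoxymethyl member, -44.1 kcal/mol, is lower than that for the cyclopropyl member, -39.7 kcal/mol.

Does the C9-O7 distance at the transition state go along with the barrier here?

In this pair the lower barrier in electronic energy above the separated molecules at ωB97M-V/def2-TZVP//B3LYP-D3(BJ)/def2-SVP in the gas phase goes with the longer C9-O7 distance at the transition state.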